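`[CH:8]#[N+:9][S-:7].[CH:4]#[CH:5]>>[cH:8]1[n:9][s:7][cH:5][cH:4]1`

`C[C:8]#[N+:9][S-:7].[CH:4]#[CH:5]>>C[c:8]1[n:9][s:7][cH:5][cH:4]1`

Read from left to right, both reactions drawn here are of one class: each is a 1,3-dipolar cycloaddition of a nitrile sulfide to an alkyne.

One change separates the two drawings: the group on C8, hydrogen in the hydrogen member and methyl in the methyl member. That group sits directly on a reacting atom: C8 picks up a new bond in the cycloaddition. The rest of the drawing is shared. The nitrile sulfide is a chain of C8, N9 and S7, with C8 triple-bonded to N9, a formal plus on N9 and a formal minus on S7. Its partner is ethyne, the bare alkyne, with C4 triple-bonded to C5 and a hydrogen on each. Two bonds form: C8-C4 and S7-C5. None breaks as drawn. Each product is an isothiazole, a five-membered ring with sulfur and nitrogen adjacent. Round the ring the atoms run C8, N9, S7, C5, C4. The hydrogen member gives the parent isothiazole, with hydrogen on C8; the methyl member gives the one with methyl on C8.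

Either member's barrier starts from the separated molecules; no structure is optimised anew in the solvent model: the geometries are the gas-phase ones; every barrier below is an electronic energy at B3LYP-D3(BJ)/def2-SVP; at 1.0 kcal/mol or less a gap counts as too close to call. In the gas phase one finds a barrier of 5.6 kcal/mol for the hydrogen member and of 6.3 kcal/mol for the methyl member; the gap, 0.7 kcal/mol, is too close to call. For the hydrogen member the barrier in a conductor-like polarizable continuum model of acetonitrile is 8.1 kcal/mol, for the methyl member it is 9.3 kcal/mol; the hydrogen member's is the lower by 1.2 kcal/mol. The change from the gas phase to the conductor-like model of acetonitrile moves the hydrogen member's barrier by +2.5 kcal/mol and the methyl member's by +3.0 kcal/mol; the methyl member's barrier less the hydrogen member's makes a gap of +0.7 kcal/mol before the change and of +1.2 kcal/mol after, a move of 0.5 kcal/mol. Across 312 counted pairs of 247 reactions in this class, a gap moves by 0.2 kcal/mol in the median where a barrier moves by 2.4 kcal/mol (sizes alone), and by 0.6 kcal/mol or less in eight pairs of ten; where the gap is called in the gas phase, in 99 pairs, the order holds in the conductor-like model of acetonitrile in 75, turns in none and is too close to call in 24; this pair is one of those counted. As for a further pair of this class, the gap in the conductor-like model of acetonitrile is estimated as the gap in the gas phase, plus or minus 0.6 kcal/mol in eight cases of ten; a single barrier is another matter: its median move, 2.4 kcal/mol, is at least twice the gap's, 0.2 kcal/mol; what is counted is how the change of medium carries through a pair, not the error of the continuum model. With 0.5 kcal/mol, the move of this pair's gap lies within the 0.6 kcal/mol that eight of ten keep; in the gas phase the two are too close to call; in the conductor-like model of acetonitrile the hydrogen member has the lower barrier.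

How often such an estimate holds was counted on some computed cases of the class; for further cases it may hold less often.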